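What does "the barrier" of the step `CC(=O)[CH:3]=[N+:9]=[N-:7].CCOC(=O)[C:6]#[CH:1]>>CCOC(=O)[C:6]1=[CH:1][C@@H:3](C(C)=O)[N:9]=[N:7]1` stand for, and which numbers can be quoted for it?

Two bonds have to be made, C3-C1 and N7-C6. In the drawing, C3-N9 drops to a single bond and the triple bond C1-C6 drops to a double bond. C3 bears the acetyl group and C6 the ester group. N9 is the central nitrogen, with the formal positive charge, and N7 is the terminal one, with the formal negative charge; the product carries neither charge. C3, C1, C6, N7 and N9 then make up a ring of five atoms.

The step drawn here, read from left to right, is a 1,3-dipolar cycloaddition of a diazo compound to an alkyne.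

How high does the saddle point of this step stand, in which kind of energy, and counted from where?

For what comes now, unless the sentence names something else, read every energy as electronic energy at ωB97M-V/def2-TZVP on geometries from B3LYP-D3(BJ)/def2-SVP in the gas phase and every barrier as measured from the separated molecules. On that footing the step has a 13.4 kcal/mol barrier above the separated molecules, in electronic energy at ωB97M-V/def2-TZVP//B3LYP-D3(BJ)/def2-SVP in the gas phase.

The first correction is zero-point energy, the vibrational energy that a molecule keeps even in its ground state. With this term the step shows a 14.3 kcal/mol barrier above the separated molecules, in electronic energy with zero-point energy at ωB97M-V/def2-TZVP//B3LYP-D3(BJ)/def2-SVP in the gas phase. Enthalpy comes next, and here the calculation arrives at a 13.9 kcal/mol barrier above the separated molecules, in enthalpy at ωB97M-V/def2-TZVP//B3LYP-D3(BJ)/def2-SVP in the gas phase. Free energy is the following kind, and the step then carries a 26.2 kcal/mol barrier above the separated molecules, in free energy (harmonic, 1 atm) at ωB97M-V/def2-TZVP//B3LYP-D3(BJ)/def2-SVP in the gas phase. The barrier, counted from the separated molecules, rises by 12.8 kcal/mol when free energy (harmonic, 1 atm) takes the place of electronic energy at B3LYP-D3(BJ)/def2-SVP in the gas phase.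

How are the low modes treated? With the treatment after Grimme the step has a 27.5 kcal/mol barrier above the separated molecules, in free energy (low modes after Grimme, 1 atm) at ωB97M-V/def2-TZVP//B3LYP-D3(BJ)/def2-SVP in the gas phase.

Which standard state applies? The harmonic treatment at the other standard state gives a 24.3 kcal/mol barrier above the separated molecules, in free energy (harmonic, 1 M) at ωB97M-V/def2-TZVP//B3LYP-D3(BJ)/def2-SVP in the gas phase. The treatment after Grimme at that standard state gives a 25.6 kcal/mol barrier above the separated molecules, in free energy (low modes after Grimme, 1 M) at ωB97M-V/def2-TZVP//B3LYP-D3(BJ)/def2-SVP in the gas phase.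

All of these counts start from the separated molecules. The two partners also form a complex, so a second zero exists. How far apart do the two zeros lie? Counted from the complex of the two partners the barrier in electronic energy at B3LYP-D3(BJ)/def2-SVP in the gas phase is 8.3 kcal/mol higher than counted from the separated molecules. Keep basis-set superposition in mind: with a double-zeta basis, partners that sit close use each other's basis functions, so the complex and the saddle point both come out a few kcal/mol too low relative to the separated molecules.

The minimum at the reactant end of the path is a starting point of its own. From this complex the step has a 19.5 kcal/mol barrier above the complex of the two partners, in electronic energy at ωB97M-V/def2-TZVP//B3LYP-D3(BJ)/def2-SVP in the gas phase. In the same count the enthalpy comes to an 18.6 kcal/mol barrier above the complex of the two partners, in enthalpy at ωB97M-V/def2-TZVP//B3LYP-D3(BJ)/def2-SVP in the gas phase. The free energy from this complex comes to a 21.3 kcal/mol barrier above the complex of the two partners, in free energy (harmonic, 1 M) at ωB97M-V/def2-TZVP//B3LYP-D3(BJ)/def2-SVP in the gas phase.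

Where does the step lead? The path shows a -40.7 kcal/mol reaction energy between the minima at the two ends of the path, in electronic energy at B3LYP-D3(BJ)/def2-SVP in the gas phase. The step has a -46.1 kcal/mol reaction energy between the minima at the two ends of the path, in electronic energy at ωB97M-V/def2-TZVP//B3LYP-D3(BJ)/def2-SVP in the gas phase.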